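`C/[N+:6]([CH2-:2])=[CH:9]\C#N.CO[C:4](C)=[CH2:1]`

The bonds to be made are C9-C4 and C2-C1, and no bond breaks, in the reaction `C/[N+:6]([CH2-:2])=[CH:9]\C#N.CO[C:4](C)=[CH2:1]>>CO[C@:4]1(C)[C@@H:9](C#N)[N:6](C)[CH2:2][CH2:1]1`. The step drawn here, read from left to right, is a 1,3-dipolar cycloaddition of an azomethine ylide to an alkene. The ylide is built around N6, which carries a methyl group and a formal positive charge. N6 is double-bonded to C9, a carbon bearing one hydrogen and a cyano group, and singly bonded to C2, a methylene end with a formal negative charge. The alkene has a terminal methylene, C1, double-bonded to C4, and C4 bears a methoxy group and a methyl group. The two substituted carbons meet in the new C9-C4 bond, and the two methylene ends meet in the new C2-C1 bond, while C4-C1 and N6-C9 each drop to a single bond. The product contains a new five-membered ring of N6, C2, C1, C4 and C9. In this ring N6 is a neutral tertiary amine nitrogen, C2 carries no formal charge, and C4 and C9 are stereocentres. Gas phase, electronic energies, barriers from the separated molecules; the geometries come from B3LYP-D3(BJ)/def2-SVP. This step's barrier reads 2.8 kcal/mol at B3LYP-D3(BJ)/def2-SVP and 6.5 kcal/mol at B3LYP-D3(BJ)/def2-TZVP, a move by +3.7 kcal/mol. Of its class 61 steps are computed alike: for them that move has a median of +3.4 kcal/mol, and eight of ten lie between +2.9 kcal/mol and +4.0 kcal/mol: this step lies inside that span. For a next step computed alike expect the barrier at B3LYP-D3(BJ)/def2-TZVP within 0.6 kcal/mol of its barrier at B3LYP-D3(BJ)/def2-SVP plus the class's median: the sum lay that near in eight of ten or more of the steps counted. With nothing added this step's barriers at B3LYP-D3(BJ)/def2-SVP and at B3LYP-D3(BJ)/def2-TZVP lie 3.7 kcal/mol apart; adding the median gives 6.2 kcal/mol and leaves 0.3 kcal/mol: within the allowance. The 61 steps counted include this step.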